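`C1[C@@H](NC(=O)c2oc(cc2)-c2[c:3](cnn2C)[Cl:2])[C@@H](CCN1)c1ccc(cc1)Cl.[c:8]1(ccc(cc1)F)[O-:1]`

Two bonds concern us on this board, C3-O1 and C3-Cl2, so let us write out the whole reaction: `C1[C@@H](NC(=O)c2oc(cc2)-c2[c:3](cnn2C)[Cl:2])[C@@H](CCN1)c1ccc(cc1)Cl.[c:8]1(ccc(cc1)F)[O-:1]>>c1c(F)cc[c:8](c1)[O:1][c:3]1c(-c2oc(C(=O)N[C@@H]3CNCC[C@H]3c3ccc(cc3)Cl)cc2)n(nc1)C.[Cl-:2]`. C3-O1 forms and C3-Cl2 breaks. The substrate carries a five-membered ring with two neighbouring nitrogens, one of them bearing a methyl group. Cl2 stands on C3 of that ring. A second chlorine sits on the chlorophenyl ring of the substrate, and it stays bonded there in the product. In the 4-fluorophenoxide, O1 bears the formal negative charge; among the products, that charge stands on Cl2 as chloride.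

The change drawn is an attack by an anionic nucleophile at a halogen-bearing aromatic carbon.

How high is the barrier of this step? In which kind of energy do we count it, and from where? Before any number, we fix the setting: gas-phase electronic energy, with barriers measured from the separate molecules, except where stated. Both energies and geometries rest on a neural network potential named OrbMol v2. On those terms, this step has a barrier of 6.6 kcal/mol above the separate molecules, in electronic energy. The path began from one starting conformer.

Now let us change the kind of energy and go straight to free energy. In the treatment of low modes after Grimme, each vibration's entropy lies between that of a harmonic oscillator and that of a free rotor, the softer the vibration, the closer to the rotor, while zero-point energy and enthalpy stay harmonic. What does this do to our number? Free energy (Grimme's treatment of low modes, at 298 K and 1 atm) in place of electronic energy lifts the barrier from the isolated molecules by 14.6 kcal/mol. That gives the step a barrier of 21.2 kcal/mol above the separated molecules, in free energy.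

And from where do we count, now that two partners meet? Let us move the zero. The step then has a barrier of 27.7 kcal/mol above the partners' complex, in electronic energy. The electronic barrier is 21.1 kcal/mol higher from the two partners' complex than from the separated molecules. Its counterpart is a barrier of 27.1 kcal/mol above the complex of both partners, in free energy.

What do we find on the product side? This reaction has a -23.0 kcal/mol reaction energy between the path's two minima, with the products together as one complex (a count from the complex of the reactants, not from the isolated molecules), in electronic energy. The potential was fitted to ωB97M-V with def2-TZVPD. To match DFT on steps of this kind, the energy of the saddle point was lowered by three tenths of a kcal/mol.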